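`c1c[c:5]([S@@+:3]([CH2-:8])[CH2:9][CH3:1])ccn1>>c1c[c:5]([S:3][CH3:8])ccn1.[CH2:9]=[CH2:1]`

`COc1ccccc1[S@@+:3]([CH2-:8])[CH2:9][CH3:1]>>COc1ccccc1[S:3][CH3:8].[CH2:9]=[CH2:1]`

The two reactions drawn here belong to one class: read from left to right, each is an alpha',beta elimination of a free sulfonium ylide over five centres, the ylide carbon taking the beta hydrogen, giving an alkene and a sulfide.

Both reactants share one core: a sulfur atom, S3, with a formal positive charge, bonded to the ylide carbon C8, to an ethyl group through C9, and to an aromatic ring through C5. The ylide carbon C8 is a methylene end with a formal negative charge. In the ethyl group, C9 stands on S3, and the terminal carbon C1 holds the hydrogen H1. The drawn bond changes are common to both: H1-C8 forms, H1-C1 breaks and C9-S3 breaks, while C1-C9 rises to a double bond. The one group that is changed is the aromatic ring on S3, an atom at which a bond breaks. In the 4-pyridyl member this group is a pyridine ring, with its nitrogen para to C5. In the 2-methoxyphenyl member it is a benzene ring, with a methoxy group on a ring carbon next to C5. The products are ethene, made of C9 and C1, and a neutral sulfide in which S3 holds the aromatic ring and a methyl group made from C8 and the former H1.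

The kind of energy and the level stay the same throughout: electronic energy, at B3LYP-D3(BJ)/def2-SVP; at 1.0 kcal/mol or less a gap counts as too close to call; either member's barrier starts from the reactant at its lowest located minimum; no structure is optimised anew in the solvent model: the geometries are the gas-phase ones.

In the gas phase, the 4-pyridyl member has a barrier of 11.2 kcal/mol and the 2-methoxyphenyl member one of 12.5 kcal/mol: the two lie 1.3 kcal/mol apart, and the 4-pyridyl member has the lower barrier.

The barriers in a conductor-like polarizable continuum model of toluene are 12.1 kcal/mol for the 4-pyridyl member and 13.2 kcal/mol for the 2-methoxyphenyl member: the two lie 1.1 kcal/mol apart, and the 4-pyridyl member has the lower barrier.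

Going from the gas phase to the conductor-like model of toluene, the barrier of the 4-pyridyl member moves by +0.9 kcal/mol, that of the 2-methoxyphenyl member by +0.7 kcal/mol: the gap (the 2-methoxyphenyl member's barrier less the 4-pyridyl member's) goes from +1.3 kcal/mol to +1.1 kcal/mol and so moves by 0.2 kcal/mol.

Over 51 counted pairs, made of 49 reactions of this class, a gap moves by 0.1 kcal/mol in the median where a barrier moves by 0.6 kcal/mol (sizes alone), and by 0.5 kcal/mol or less in eight pairs of ten; the order that is called in the gas phase, in 17 pairs, stands in the conductor-like model of toluene in 15, is turned round in none and is too close to call in 2; the class's count takes in this pair too.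

With a further pair of the class in view, what the gap is in the gas phase serves as the estimate in the conductor-like model of toluene, and eight of ten stay within 0.5 kcal/mol of that; against a gap's 0.1 kcal/mol, a barrier's own median move is 0.6 kcal/mol: twice as much or more; the 0.5 kcal/mol comes from the spread of the gaps' moves and says nothing of the error of the continuum model.

This pair's own move of the gap, 0.2 kcal/mol, lies within the 0.5 kcal/mol that covers eight cases of ten; the order of the two holds, with the 4-pyridyl member the lower in the gas phase as in the conductor-like model of toluene.

How often such an estimate holds was counted on some computed cases of the class; for further cases it may hold less often.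

Outside that comparison, on the same geometries, the more reliable ωB97M-V/def2-TZVP gives gas-phase barriers of 20.6 kcal/mol for the 4-pyridyl member and 21.5 kcal/mol for the 2-methoxyphenyl member.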